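Let us start with what stands on the board. The hydrogen member is `C[N+:6](=[CH2:3])[CH2-:1].COC(=O)C[C:4]#[CH:7]>>COC(=O)C[C:4]1=[CH:7][CH2:3][N:6](C)[CH2:1]1`, and the ethyl member is `CC/[CH:3]=[N+:6](/C)[CH2-:1].COC(=O)C[C:4]#[CH:7]>>CC[C@@H:3]1[N:6](C)[CH2:1][C:4](CC(=O)OC)=[CH:7]1`. In both drawings the ylide has a methyl group on N6 and a bare methylene end at C1. The alkyne `[CH:7]#[C:4]CC(=O)OC` is common to both: C7 carries a hydrogen, and C4 carries a methylene arm that leads on to the ester group. Two bonds form, C1-C4 and C3-C7, and a five-membered ring closes, while C3-N6 drops to a single bond and C4-C7 drops from a triple to a double bond. The one change we have made sits on C3, which carries a hydrogen in one member and an ethyl group in the other. C3-C7 forms at that atom, so the ethyl group stands directly on an atom that gains a bond.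

What would we look for from these drawings alone? The forecaster reasoned that the ethyl group would lean against the incoming alkyne at C3-C7. It also expected the group to steady the ylide itself, and that would lower the point from which the barrier is counted. The forecaster judged that these effects would outweigh a small electronic push from the ethyl group. It expected the hydrogen member to have the lower barrier, and it guessed a size for the gap.

Energies are given in electronic energy at ωB97M-V/def2-TZVP//B3LYP-D3(BJ)/def2-SVP in the gas phase and a barrier is counted from the separated molecules, unless something else is named. On the order of the two barriers, the blind forecast that the hydrogen member would have the lower barrier holds: the barrier in electronic energy above the separated molecules at ωB97M-V/def2-TZVP//B3LYP-D3(BJ)/def2-SVP in the gas phase for the hydrogen member, -2.4 kcal/mol, is lower than that for the ethyl member, 0.0 kcal/mol. The blind forecast of 2.0 kcal/mol for the gap by which the hydrogen member would lie below the other, both barriers taken in electronic energy above the separated molecules at ωB97M-V/def2-TZVP//B3LYP-D3(BJ)/def2-SVP in the gas phase, came out 0.4 kcal/mol too small, which counts as a hit. Set the two members side by side on the board: the barrier in electronic energy above the separated molecules at ωB97M-V/def2-TZVP//B3LYP-D3(BJ)/def2-SVP in the gas phase of the ethyl member lies 2.4 kcal/mol above that of the hydrogen member.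

Now we walk over to the transition states. Bond orders are Wiberg bond orders in the IAO basis and charges are IAO charges, at B3LYP-D3(BJ)/def2-SVP. The ethyl group stands on C3, and the bond to ask about next is C3-C7. C3-C7 at the transition state of the ethyl member, 2.45 Å, is shorter than that bond at the transition state of the hydrogen member, 2.51 Å. How do the two new bonds compare within each structure? C3-C7 at the transition state of the hydrogen member, 2.51 Å, and C1-C4, 2.53 Å, are about the same, while C1-C4 at the transition state of the ethyl member, 2.55 Å, is longer than C3-C7, 2.45 Å. And how far has each bond come? C3-C7 and C1-C4 are about equally far along at the transition state of the hydrogen member, and at the transition state of the ethyl member, C3-C7 and C1-C4 are about equally far along. Let us put the chalk on C3 itself. The charge on C3 at the transition state of the ethyl member, -0.12 e, is more positive than that at the transition state of the hydrogen member, -0.30 e. For the remaining atoms, the two members are about the same in the C1-C4 distance, the charge on C1, the charge on C7 and the charge on C4, all at the transition state. Where do these structures sit on the path? The transition state is early in both members.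

We can now go to the end of the step, where the ring stands closed. There, the reaction energy in electronic energy between the separate, relaxed molecules of the two sides at ωB97M-V/def2-TZVP//B3LYP-D3(BJ)/def2-SVP in the gas phase for the ethyl member, -87.8 kcal/mol, is higher than that for the hydrogen member, -89.0 kcal/mol.

For a second look at the two barriers, the barrier in electronic energy above the separated molecules at B3LYP-D3(BJ)/def2-SVP in the gas phase for the hydrogen member, -5.6 kcal/mol, is lower than that for the ethyl member, -3.5 kcal/mol.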